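The first thought on seeing `COC(=O)[C:9](/[CH:3]=[N:5]/c1ccccc1F)=[N+:4]=[N-:7]>>COC(=O)[c:9]1[cH:3][n:5](-c2ccccc2F)[n:7][n:4]1` is that an open chain stands on the left and a five-membered ring on the right. As drawn, from left to right, this step is a ring closure of an alpha-diazoimine to a 1,2,3-triazole.

The diazo unit stands on C9, with N4 bound to C9 and N7 at its terminus. C9 also bears the ester group and is joined to C3, and C3 carries a double bond to the imine nitrogen N5. N5 bears the ortho-fluorophenyl ring. N5-N7 is the one bond drawn as new, and it closes a ring of C9, C3, N5, N7 and N4. In the product C9 keeps the ester group, N5 keeps the aryl ring and C3 keeps its hydrogen.

The forecaster pictured N5 swinging toward N7 while the electrons of the chain would redistribute around the new ring. It reasoned that the closure should run strongly downhill because a neutral triazole would replace a diazo group. The forecaster assumed a concerted closure with no charge separation to build. It judged that the barrier should be set mainly by the cost of rotating the chain about C9-C3 and of bending the diazo unit. The ester group on C9 was thought to stabilise the reactant and nudge the barrier up. The fluorinated aryl ring on N5 was thought to pull density from the attacking nitrogen and add a further cost. Neither effect should be large. The forecaster reasoned that a downhill step closing a bond between two nitrogen atoms with soft overlap should reach its saddle point well before that bond would be made. It expected N5-N7 at that point to be still stretched well beyond the final ring bond, with the ring still puckered and the diazo unit only partly bent. The forecaster concluded that the transition state would be early.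

Now the calculation. The path runs in one stage. What follows is electronic energy at ωB97M-V/def2-TZVP on geometries from B3LYP-D3(BJ)/def2-SVP in the gas phase wherever nothing else is named, with each barrier counted from the minimum at the reactant end of the path. For the height of the climb, the barrier in electronic energy above the minimum at the reactant end of the path in the gas phase, always with the saddle point and the minima on both sides as optimised at B3LYP-D3(BJ)/def2-SVP, comes to 6.3 kcal/mol at B3LYP-D3(BJ)/def2-SVP, 5.6 kcal/mol at B3LYP-D3(BJ)/6-31G(d), 7.5 kcal/mol at B3LYP-D3(BJ)/def2-TZVP, 8.8 kcal/mol at ωB97X-D/6-311+G(d,p) and 9.1 kcal/mol at ωB97M-V/def2-TZVP. The blind forecast of 14.0 kcal/mol for the barrier in electronic energy above the minimum at the reactant end of the path at ωB97M-V/def2-TZVP//B3LYP-D3(BJ)/def2-SVP in the gas phase lies 4.9 kcal/mol over the calculated value. The closure as a whole has a reaction energy in electronic energy between the minima at the two ends of the path at ωB97M-V/def2-TZVP//B3LYP-D3(BJ)/def2-SVP in the gas phase that comes to -18.2 kcal/mol. Turning to the medium, going from the gas phase to the SMD (solvation model based on density) continuum model of acetonitrile at B3LYP-D3(BJ)/def2-SVP, in electronic energy, moves the barrier, counted from the reactant at its lowest located minimum, by 0.0 kcal/mol, which counts as about the same. Next, going from the gas phase to the SMD (solvation model based on density) continuum model of toluene at B3LYP-D3(BJ)/def2-SVP, in electronic energy, moves the barrier, counted from the reactant at its lowest located minimum, by 0.4 kcal/mol, which counts as about the same.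

The geometry comes next. The new ring bond comes out as N5-N7 at 1.37 Å at the product end of the path. The saddle point between the two ends has N5-N7 at 2.25 Å at the transition state. The forecast of 2.05 Å for N5-N7 is 0.20 Å shorter than the calculated value.

The charges are IAO charges and the bond orders are of Wiberg's kind, in the IAO basis, at B3LYP-D3(BJ)/def2-SVP. The imine nitrogen carries -0.30 e on N5 at the reactant end of the path and -0.24 e on N5 at the transition state. The terminal diazo nitrogen carries -0.03 e on N7 at the reactant end of the path and -0.02 e on N7 at the transition state. The new bond shows a bond order of 0.31 for N5-N7. Along the chain stand a bond order of 1.18 for C3-C9, a bond order of 1.66 for N5-C3 and a bond order of 2.26 for N4-N7. N5-N7 has covered 23% of the way to its product bond order. On the position of the saddle point along the path, the blind forecast that the transition state would be early holds: the saddle point is early.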